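`[CH:4]#[N+:8][O-:9].CC(C)(C)[C:7](c1ncco1)=[S:5]`

The ring in which the bonds change has five atoms, C4, N8, O9, C7 and S5, and what has to be known begins with the drawing: `[CH:4]#[N+:8][O-:9].CC(C)(C)[C:7](c1ncco1)=[S:5]>>CC(C)(C)[C@:7]1(c2ncco2)[O:9][N:8]=[CH:4][S:5]1`. Read it atom by atom. C4 of `[CH:4]#[N+:8][O-:9]` meets S5 of `CC(C)(C)[C:7](=[S:5])c1ncco1`, and O9 meets C7, the carbon that carries the tert-butyl group and the oxazole ring. Two bonds form, C4-S5 and O9-C7. S5-C7 drops to a single bond. C4-N8 is drawn triple on the left and double in the product.

Now the one change. The hydrogen on C4 gives way to bromine, and the partner becomes `[O-:9][N+:8]#[C:4]Br`, while `CC(C)(C)[C:7](=[S:5])c1ncco1` stays as it was. The changed group therefore sits directly on an atom that gains a bond. A careful reader wants three things settled. What does the swap do to the barrier? Does it touch C4-S5 alone, or O9-C7 as well? Where does each reaction end?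

An energy needs its terms stated: what follows is electronic energy at ωB97M-V/def2-TZVP on geometries from B3LYP-D3(BJ)/def2-SVP in the gas phase wherever nothing else is named, with each barrier counted from the separated molecules. In the calculation, from the hydrogen member to the bromo member the barrier in electronic energy above the separated molecules at ωB97M-V/def2-TZVP//B3LYP-D3(BJ)/def2-SVP in the gas phase goes down by 2.9 kcal/mol, from 5.2 kcal/mol to 2.3 kcal/mol.

A pair of barriers leaves the structures open, and those have to be inspected one bond at a time. The changed group stands on C4. The bond to ask about next is C4-S5, and the question is its length at each saddle point. C4-S5 at the transition state of the bromo member, 2.43 Å, is longer than that bond at the transition state of the hydrogen member, 2.36 Å. Then comes the other new bond, joining O9 to C7, two atoms along the ring from the changed group. The hydrogen member has O9-C7 measuring 2.56 Å at the transition state of the hydrogen member, and the bromo member has O9-C7 measuring 2.59 Å at the transition state of the bromo member.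

Lengths alone are a weak witness, so what of the progress of each bond? By bond order is meant the Wiberg bond order in the IAO basis, at B3LYP-D3(BJ)/def2-SVP. The two members are about the same in the share of its change in bond order that C4-S5 has made and the share of its change in bond order that O9-C7 has made, all at the transition state. And where on the path do the saddle points stand? The transition state is early in both members.

The far end of the step still needs checking. The calculation has it that the reaction energy in electronic energy between the separate, relaxed molecules of the two sides at ωB97M-V/def2-TZVP//B3LYP-D3(BJ)/def2-SVP in the gas phase for the hydrogen member, -45.6 kcal/mol, is higher than that for the bromo member, -52.1 kcal/mol.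

A sceptic also asks for a second reading of the barriers, from the method that supplied the geometries. There, the barrier in electronic energy above the separated molecules at B3LYP-D3(BJ)/def2-SVP in the gas phase for the bromo member, -2.4 kcal/mol, is lower than that for the hydrogen member, 0.7 kcal/mol.

Does the C4-S5 distance at the transition state go along with the barrier here?

In this pair the lower barrier in electronic energy above the separated molecules at ωB97M-V/def2-TZVP//B3LYP-D3(BJ)/def2-SVP in the gas phase goes with the longer C4-S5 distance at the transition state.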